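`[Ni:1]([C@@H:3]([CH2:6]c1c(Cl)cc(cc1)NC([C@@H]1Cc2ccccc2O1)=O)C(=O)OC)(<-[C:5]1N(C=CN1C(C)C)C(C)C)[Cl:2]>>[NiH:1]<-1(<-[CH:6](c2c(cc(NC(=O)[C@H]3Oc4c(C3)cccc4)cc2)Cl)=[CH:3]1C(=O)OC)(<-[C:5]1N(C=CN1C(C)C)C(C)C)[Cl:2]`. I begin at the far end, in the dihydrobenzofuran. Its ring carbon next to oxygen carries a carbonyl, and that carbonyl leads through an amide nitrogen to a benzene ring with a chlorine on it. That benzene ring holds C6, and C6 carries H6. C6 is bonded to C3, and C3 carries a methyl ester. C3 is bonded to Ni1, and my walk ends there. What kind of step is this? What happens here is the loss of a beta hydrogen from a nickel alkyl to the metal. What else sits on Ni1? The ligands on Ni1 at the start include a diisopropyl imidazolylidene carbene and chloride. A neural network potential named OrbMol v2 gave both geometries and energies. How do I read the end drawing? Arrows in the drawing mark atoms through which ligands lend electrons to the metal, and neighbouring carbons with arrows are held side-on as one unit. Which atoms move? By the drawing, Ni1-H6 forms, and C6-H6 breaks; C6 joins Ni1 as part of the bound alkene. What does the start drawing leave open? Though it is not drawn, at the start H6 and C6 are already held by Ni1, an agostic contact. How are the ligands placed around Ni1? On Ni1, C3 lies opposite C5 at the start and the former H6 opposite Cl2 at the end, and no rearranged form was computed. Which spin state do I take? All three points were computed with paired spins, as a singlet. How does the alkene stand? At the end the two groups on the bound alkene stand on opposite sides of the double bond.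

Now I follow the shape. I start with H6. C6-H6 is 1.22 Å before the step, and Ni1-C6 is 2.09 Å before the step. How far does H6 travel toward Ni1? Ni1-H6 is 1.62 Å before the step, 1.45 Å at the transition state and 1.44 Å after the step. The saddle-point length of C6-H6 is left out, as the method fixes it less well. What happens along the carbon chain? Ni1-C3 is 1.92 Å before the step and 2.02 Å at the transition state. C3-C6 is 1.48 Å before the step, 1.40 Å in the transition state and 1.37 Å after the step. What do the other ligands do? Ni1-Cl2 passes from 2.16 Å before the step to 2.22 Å at the saddle and to 2.25 Å after the step. Ni1-C5 runs from 1.94 Å through 1.90 Å at the saddle point to 1.86 Å.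

OrbMol v2 approximates ωB97M-V/def2-TZVPD, and a small network trained at that level on similar steps corrected its electronic energies. What does the step cost? Counting starts at the first minimum, with gas-phase electronic energy, except where stated. I read a climb of 4.8 kcal/mol in electronic energy to the saddle point, and beside it I set an activation barrier of 4.2 kcal/mol in free energy (298 K, one atmosphere, low modes after Grimme). The barrier belongs to a single starting conformer. The step ends 3.1 kcal/mol above its start in electronic energy. In free energy at 298 K, the end minus the start is 2.9 kcal/mol. Thermal terms come from the uncorrected potential. The electronic energies include no zero-point energy, while a hydrogen moves in this step. In one direction, forward or back, the barrier is near the method's error.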